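How high is the barrier of this step, and what can I carry over to a further step of the same kind?

At the saddle point of `[H]/N=[C:3](\[NH:1]N)[N:5](N)[CH2:4]C>>C[CH2:4][NH:1]N.N=[C:3]=[N:5]N`, the bonds change in a ring of four atoms: N1, C3, N5 and C4. The steps classed with this one are steps that start from one molecule, taken from a public data set and computed anew; they share one pattern of bonds with it: a carbon-nitrogen bond forms, two carbon-nitrogen bonds break and a carbon-nitrogen single bond becomes a double bond. The class takes in which changing bonds share an atom and leaves out all else in a structure; in size the members go up to 10 non-hydrogen atoms.

Let us read the starting molecule together. It is a guanidine, with C3 as the central carbon and three nitrogens around it. One is an unlabelled imine nitrogen, double-bonded to C3 and carrying one hydrogen. The second is N1, which carries one hydrogen and an amino group. The third is N5, which carries an amino group and an ethyl group. That ethyl group is joined to N5 through its methylene carbon C4, whose other neighbour is a methyl carbon.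

Now the four bonds that change. C4-N1 forms, and this links the ethyl group to N1. C4-N5 breaks, and N1-C3 breaks as well. N5-C3 rises to a double bond. Two molecules come out of the step. One is ethylhydrazine, where N1 now bears C4. The other is a carbodiimide, where C3 now bears two double bonds, one to N5 and one to the imine nitrogen.

In this class one molecule passes through the saddle point; level, geometries and harmonic frequencies: B3LYP-D3(BJ)/def2-SVP, gas phase; both barriers count from the minimum at the reactant end of the path. The energy that vibrations keep at absolute zero, the zero-point energy, differs between starting point and saddle point: that difference is added to the electronic barrier. This step's barrier: 80.9 kcal/mol in electronic energy, 77.5 kcal/mol with zero-point energy; the correction is -3.4 kcal/mol. Over 156 counted steps of the class: a median correction of -2.5 kcal/mol, -3.6 kcal/mol to -1.6 kcal/mol for four in five; this step's correction lies inside that range. For a further step of the class: its electronic barrier less 2.5 kcal/mol, margin 1.1 kcal/mol: enough in at least four of five counted steps. Here: 80.9 kcal/mol less 2.5 kcal/mol leaves 78.4 kcal/mol, against 77.5 kcal/mol computed: 0.9 kcal/mol apart, inside the margin.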